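`C/[CH:5]=[CH:8]/[CH2:4][O:3]/[CH:1]=[CH:2]/CO>>C[C@H:5]([CH:8]=[CH2:4])[C@H:2](CO)[CH:1]=[O:3]`

`C/[CH:5]=[CH:8]/[CH2:4][O:3]/[CH:1]=[CH:2]/C1CC1>>C[C@@H:5]([CH:8]=[CH2:4])[C@@H:2](C1CC1)[CH:1]=[O:3]`

The two reactions shown share their class: either one, taken from left to right as drawn, is a Claisen-type [3,3]-sigmatropic rearrangement of an allyl vinyl or allyl aryl ether, sulfide or amine.

Both members share one frame on the left-hand side: an ether whose oxygen, O3, joins a vinyl carbon, C1, to an allylic methylene carbon, C4. C1 is double-bonded to C2, and C4 is attached to C8, which is double-bonded to C5, the carbon that carries a methyl group. The right-hand side of each reaction is an open-chain aldehyde with a terminal vinyl group. In both, the C2-C5 bond forms and the O3-C4 bond breaks. C1-O3 rises to a double bond, the aldehyde carbonyl, and C4-C8 rises to a double bond, the terminal alkene. C2-C1 drops to a single bond, and C8-C5 drops to a single bond. C2 and C5 each become a stereocentre as drawn. The one group that differs stands on C2: the hydroxymethyl member has a hydroxymethyl group there, the cyclopropyl member a cyclopropyl group, a three-membered carbon ring attached through one ring carbon. On both sides that group sits directly on an atom whose bonds change: on the left-hand side on the alkene carbon C2, on the right-hand side on the same carbon, now bonded to C1 and C5.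

A difference of 1.0 kcal/mol or less is too close to call; above that, the lower reaction energy is the more negative or less positive one; right-hand side less left-hand side, taken between the reactant and the product, each at its lowest located minimum: that is either member's reaction energy; the structures of reactants and products were optimised once, at B3LYP-D3(BJ)/def2-SVP, and both levels use them; what is compared throughout is the electronic reaction energy in the gas phase. Taken at B3LYP/def2-SVP, the reaction energy is -12.4 kcal/mol in the hydroxymethyl member's case and -10.1 kcal/mol in the cyclopropyl member's: the hydroxymethyl member is lower in reaction energy by 2.3 kcal/mol. At B3LYP-D3(BJ)/def2-SVP, -16.4 kcal/mol is computed as the reaction energy of the hydroxymethyl member, -14.7 kcal/mol as that of the cyclopropyl member, so that the hydroxymethyl member lies 1.7 kcal/mol lower. Run the cyclopropyl member's reaction forwards and the hydroxymethyl member's backwards, on paper: the energy of that exchange is the cyclopropyl member's reaction energy less the hydroxymethyl member's. The hydroxymethyl member's reaction energy shifts by -4.0 kcal/mol between B3LYP/def2-SVP and B3LYP-D3(BJ)/def2-SVP; the cyclopropyl member's shifts by -4.6 kcal/mol; the difference reads +2.3 kcal/mol at B3LYP/def2-SVP and +1.7 kcal/mol at B3LYP-D3(BJ)/def2-SVP and so changes by 0.6 kcal/mol. Within the class (1,479 counted pairs from 1,517 reactions), a pair's difference changes by a median of 0.7 kcal/mol, against 1.5 kcal/mol for a reaction energy alone, both as sizes; in eight pairs out of ten the change is 1.5 kcal/mol or less; of 1,088 pairs with a lower member at B3LYP/def2-SVP, that member is still the lower at B3LYP-D3(BJ)/def2-SVP in 931, the other one in 5, and the call is too close in 152; that count includes this pair. Looking ahead to the next pair of this class, take the difference as it stands at B3LYP/def2-SVP and use that value at B3LYP-D3(BJ)/def2-SVP: eight pairs out of ten stay within 1.5 kcal/mol; the ranking is kept in 931 of 1,088 ranked pairs; for a single reaction energy the median shift is 1.5 kcal/mol, two times the difference's 0.7 kcal/mol or more; the accuracy of either level is not what these counts test. The rule, applied to this pair, misses by 0.6 kcal/mol, within the 1.5 kcal/mol allowed; and the hydroxymethyl member keeps the lower reaction energy from B3LYP/def2-SVP to B3LYP-D3(BJ)/def2-SVP.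

How often such an estimate holds was counted on some computed cases of the class; for further cases it may hold less often.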